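Two bonds have to be made in `COC(=O)C[C:3]#[N+:8][S-:5].C1CC1[CH:2]=[CH2:7]>>COC(=O)C[C:3]1=[N:8][S:5][CH2:7][C@@H:2]1C1CC1`: C3-C2 and S5-C7. Nothing breaks outright. C2-C7 drops to a single bond, and C3-N8, drawn as a triple bond on the left, is drawn as a double bond on the right. C3 carries a methylene group that leads to the ester group, C2 carries the cyclopropyl group, and C7 is the methylene end of the alkene. The formal charges on N8 and S5 are gone in the product, where C3, N8, S5, C7 and C2 make a five-membered ring.

As drawn, from left to right, this step is a 1,3-dipolar cycloaddition of a nitrile sulfide to an alkene.

Where do the structures come from? The saddle point and the minima on both sides were optimised at B3LYP-D3(BJ)/def2-SVP in gas phase. Every other level here is a single-point calculation on those same structures.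

How far does the barrier differ from level to level? Unless something else is named, an energy here is an electronic energy at B3LYP-D3(BJ)/def2-SVP in the gas phase, and a barrier is counted from the separated molecules. Start with the level that shares its basis set and its functional name with the geometry's own: going from B3LYP-D3(BJ)/def2-SVP to B3LYP/def2-SVP//B3LYP-D3(BJ)/def2-SVP, in electronic energy in the gas phase, raises the barrier, counted from the separated molecules, by 10.7 kcal/mol. Next, only the basis set changes: going from B3LYP-D3(BJ)/def2-SVP to B3LYP-D3(BJ)/6-31G(d)//B3LYP-D3(BJ)/def2-SVP, in electronic energy in the gas phase, moves the barrier, counted from the separated molecules, by 0.0 kcal/mol, which counts as about the same. A different functional on the original basis set comes then: going from B3LYP-D3(BJ)/def2-SVP to PBE0-D3(BJ)/def2-SVP//B3LYP-D3(BJ)/def2-SVP, in electronic energy in the gas phase, moves the barrier, counted from the separated molecules, by 0.3 kcal/mol, which counts as about the same. Two further levels remain. For the one with the triple-zeta basis set, going from B3LYP-D3(BJ)/def2-SVP to ωB97M-V/def2-TZVP//B3LYP-D3(BJ)/def2-SVP, in electronic energy in the gas phase, raises the barrier, counted from the separated molecules, by 4.7 kcal/mol. For the last of them, going from B3LYP-D3(BJ)/def2-SVP to ωB97X-D/def2-SVP//B3LYP-D3(BJ)/def2-SVP, in electronic energy in the gas phase, raises the barrier, counted from the separated molecules, by 3.5 kcal/mol.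

So how high is the barrier at each level? In the same order, keeping the structures of the saddle point and of the minima on both sides as B3LYP-D3(BJ)/def2-SVP gave them, the barrier in electronic energy above the separated molecules in the gas phase is 4.0 kcal/mol at B3LYP-D3(BJ)/def2-SVP, 14.7 kcal/mol at B3LYP/def2-SVP, 4.0 kcal/mol at B3LYP-D3(BJ)/6-31G(d), 3.7 kcal/mol at PBE0-D3(BJ)/def2-SVP, 8.7 kcal/mol at ωB97M-V/def2-TZVP and 7.5 kcal/mol at ωB97X-D/def2-SVP.

And what does the whole step release, from the two separate reactants to the ring? The calculation assigns it a -47.7 kcal/mol reaction energy in electronic energy between the separate, relaxed molecules of the two sides at B3LYP-D3(BJ)/def2-SVP in the gas phase. Beside that stands a -38.0 kcal/mol reaction energy in electronic energy between the separate, relaxed molecules of the two sides at B3LYP/def2-SVP//B3LYP-D3(BJ)/def2-SVP in the gas phase. With the other basis set comes a -49.2 kcal/mol reaction energy in electronic energy between the separate, relaxed molecules of the two sides at B3LYP-D3(BJ)/6-31G(d)//B3LYP-D3(BJ)/def2-SVP in the gas phase. The next level yields a -56.6 kcal/mol reaction energy in electronic energy between the separate, relaxed molecules of the two sides at PBE0-D3(BJ)/def2-SVP//B3LYP-D3(BJ)/def2-SVP in the gas phase. Then comes a -54.8 kcal/mol reaction energy in electronic energy between the separate, relaxed molecules of the two sides at ωB97M-V/def2-TZVP//B3LYP-D3(BJ)/def2-SVP in the gas phase. The remaining level gives a -54.7 kcal/mol reaction energy in electronic energy between the separate, relaxed molecules of the two sides at ωB97X-D/def2-SVP//B3LYP-D3(BJ)/def2-SVP in the gas phase.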